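`C#[C:4][C:3](=[O:7])[NH:1]C`

Let us put the bonds on the board. O7-C4 forms and C3-C4 breaks; those are the two changes we can read straight off the drawing. We start from `C#[C:4][C:3](=[O:7])[NH:1]C`, where C3 carries the oxygen O7, the nitrogen N1 and the alkyne carbon C4. We end at `C#[C:4][O+:7]=[C-:3][NH:1]C`, where C4 hangs on O7, which now bears a formal positive charge, and C3 is left with a formal negative charge and two neighbours, O7 and N1. The ethynyl group walks from carbon to oxygen, then. At the saddle point C3, C4 and O7 make up a three-membered ring of reacting atoms, and N1 stands outside that ring.

The saddle point and the minima on both sides of it were optimised at B3LYP-D3(BJ)/def2-SVP; every other level here is a single point on those structures. That leaves us with questions. How high is the barrier for such a shift? And how does the number differ once we evaluate the energy at another level?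

Before any energy goes on the board, our convention: what follows is electronic energy at B3LYP-D3(BJ)/def2-SVP in the gas phase wherever nothing else is named, with each barrier counted from the minimum at the reactant end of the path.

We take the shifts to begin with. We stay with the small basis set and leave the correction term out: set against B3LYP-D3(BJ)/def2-SVP, B3LYP/def2-SVP//B3LYP-D3(BJ)/def2-SVP moves the barrier, counted from the minimum at the reactant end of the path, by 0.4 kcal/mol, which counts as about the same, both in electronic energy in the gas phase. Then we turn to the third level on our list: set against B3LYP-D3(BJ)/def2-SVP, M06-2X/def2-TZVP//B3LYP-D3(BJ)/def2-SVP moves the barrier, counted from the minimum at the reactant end of the path, by 0.0 kcal/mol, which counts as about the same, both in electronic energy in the gas phase.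

Now the barriers themselves, in the same order of levels. For the migration of C4, keeping the structures of the saddle point and of the minima on both sides as B3LYP-D3(BJ)/def2-SVP gave them, the barrier in electronic energy above the minimum at the reactant end of the path in the gas phase is 93.9 kcal/mol at B3LYP-D3(BJ)/def2-SVP, 93.5 kcal/mol at B3LYP/def2-SVP and 93.9 kcal/mol at M06-2X/def2-TZVP.

What does the step cost between its two minima? We write one line per level. For the geometry's own level the calculation gives a reaction energy in electronic energy between the minima at the two ends of the path at B3LYP-D3(BJ)/def2-SVP in the gas phase that comes to 60.6 kcal/mol. Next to it we write a reaction energy in electronic energy between the minima at the two ends of the path at B3LYP/def2-SVP//B3LYP-D3(BJ)/def2-SVP in the gas phase that comes to 60.0 kcal/mol. The third line on the board holds a reaction energy in electronic energy between the minima at the two ends of the path at M06-2X/def2-TZVP//B3LYP-D3(BJ)/def2-SVP in the gas phase that comes to 56.6 kcal/mol.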